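How high is the barrier of this step? I turn to the drawing.

`[Pd+:6](<-[OH:3][B-:4]1([c:1]2ccc(F)cc2)OCCO1)([c:2]1nccnc1N/N=C/c1ccc(cc1O)O)<-[P:5](C1CCCCC1)(C1CCCCC1)C1CCCCC1>>[Pd:6](<-[P:5](C1CCCCC1)(C1CCCCC1)C1CCCCC1)([c:1]1ccc(cc1)F)(<-[OH:3][B:4]1OCCO1)[c:2]1nccnc1N/N=C/c1c(O)cc(cc1)O`

What happens here is the transmetalation of an aryl boronate to palladium. I start with the metal. On Pd6 I read P5, the hydroxyl oxygen O3, and C2. P5 belongs to tricyclohexylphosphine. C2 sits in a pyrazine ring. The neighbouring ring carbon carries a hydrazone chain, and that chain ends in a phenyl ring with hydroxyl groups. I set this whole arm aside for now. Then I read the boron. B4 sits in an ethylene glycol ring, and it holds O3 and C1. C1 belongs to a fluorophenyl group, with the fluorine opposite C1 on its ring. O3 links boron and palladium. In the drawn start, B4 carries a negative charge and Pd6 a positive one. In the drawn end, both are neutral. The traveller is the fluorophenyl group. C1 leaves B4 for Pd6. O3 stays attached to both centres in the drawn end.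

Behind both geometries and energies stands OrbMol v2, a neural network potential. The drawing leaves me with questions. How far apart are the atoms of the moving carbon at each point? At the start C1 is bound to B4 and already reaches the fourth site on Pd6. At the start Pd6-C1 is 2.39 Å, at the transition state 2.18 Å, at the end 2.05 Å. At the start C1-B4 is 1.64 Å, at the saddle point 1.98 Å. Does the oxygen link hold while the carbon crosses? Pd6-O3 passes from 2.12 Å at the start to 2.15 Å at the saddle point. Which atoms face each other on the metal? At the transition state the four atoms on Pd6 pair off, C1 across from P5 and O3 across from C2. The angle C2-Pd6-C1 reads 89° at the saddle point, against 106° at the start and 81° at the end. What happens to the pyrazine carbon's bond? At the transition state Pd6-C2 measures 1.98 Å; it is 1.98 Å at the start and 1.97 Å at the end. And the phosphine's bond? Pd6-P5 is 2.28 Å at the start, 2.35 Å at the saddle and 2.44 Å at the end. What does the boron centre do as it gives up its aryl group? The sum of the three oxygen-boron-oxygen angles at B4 moves from 325° through 340° at the saddle to 360°.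

The potential mimics ωB97M-V with def2-TZVPD. Now I turn to the energies. Numbers mean gas-phase electronic energy, measured from the starting minimum. I read a saddle point 9.6 kcal/mol above the start. The barrier rests on a single starting conformer. The second minimum sits 5.9 kcal/mol below the first. The same profile gives 15.5 kcal/mol for the reverse step. Only this step of the coupling was computed, starting from the bound boronate.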